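Start with the two drawings, `Fc1ccc([C@@H:6]2[CH2:2][CH:9]=[N:7]2)cc1` and `[CH:9]1=[N:7][C@H:6](c2ccncc2)[CH2:2]1`. Each is a four-membered ring holding one carbon-nitrogen double bond, and each ring carries one aromatic group. That group is the whole difference between them: a 4-fluorophenyl ring in one member, a 4-pyridyl ring in the other. It sits on C6, and C6 is bonded to C2 and N7 within the ring. C6 is a reacting atom, with C2-C6 breaking in this step. The group therefore stands directly on an atom that gives up a bond.

The ring opens to a chain, `[CH2:2]=[CH:9]/[N:7]=[CH:6]/c1ccc(F)cc1` in one case and `[CH2:2]=[CH:9]/[N:7]=[CH:6]/c1ccncc1` in the other. On paper, N7-C6 rises to a double bond, C2-C9 rises to a double bond, and C9-N7 drops to a single bond.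

The forecaster pictured the aromatic ring beginning to conjugate with the forming carbon-nitrogen double bond at C6. It reasoned that the carbon end of that bond would carry partial positive character. The forecaster argued that a ring feeding electrons into C6 would help the transition state more than one pulling them away. The forecaster judged the 4-fluorophenyl group a weak donor through its para position despite the inductive pull of fluorine. The forecaster thought the 4-pyridyl group electron-poor and expected it to help less. Both rings should gain roughly the same conjugation in the open-chain product. The forecaster expected the 4-fluorophenyl member to have the lower barrier, and it guessed a size for the gap.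

Energies are given in electronic energy at ωB97M-V/def2-TZVP//B3LYP-D3(BJ)/def2-SVP in the gas phase, unless something else is named, and a barrier is counted from the reactant at its lowest located minimum. As to the ranking of the two members, the blind forecast that the 4-fluorophenyl member would have the lower barrier holds: the barrier in electronic energy above the reactant at its lowest located minimum at ωB97M-V/def2-TZVP//B3LYP-D3(BJ)/def2-SVP in the gas phase for the 4-fluorophenyl member, 29.4 kcal/mol, is lower than that for the 4-pyridyl member, 31.1 kcal/mol. The blind forecast of 1.3 kcal/mol for the gap by which the 4-fluorophenyl member would lie below the other, both barriers taken in electronic energy above the reactant at its lowest located minimum at ωB97M-V/def2-TZVP//B3LYP-D3(BJ)/def2-SVP in the gas phase, came out 0.4 kcal/mol too small, which counts as a hit.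

Taking the group on C6 from 4-fluorophenyl to 4-pyridyl, the barrier in electronic energy above the reactant at its lowest located minimum at ωB97M-V/def2-TZVP//B3LYP-D3(BJ)/def2-SVP in the gas phase of the 4-pyridyl member lies 1.7 kcal/mol above that of the 4-fluorophenyl member.

Now the transition states themselves, and a note on how progress along a bond is judged: the bond orders are of Wiberg's kind, in the IAO basis, at B3LYP-D3(BJ)/def2-SVP. On where each one sits between ring and chain, the transition state is central in both members.

The bond to look at next is C2-C6, the one that breaks at the carbon bearing the aromatic ring. In the optimised structures, C2-C6 at the transition state of the 4-fluorophenyl member, 2.09 Å, and that bond at the transition state of the 4-pyridyl member, 2.10 Å, are about the same.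

Then comes the end of the step, where each ring has become its open chain: the reaction energy in electronic energy between the separate, relaxed molecules of the two sides at ωB97M-V/def2-TZVP//B3LYP-D3(BJ)/def2-SVP in the gas phase for the 4-fluorophenyl member, -9.6 kcal/mol, is lower than that for the 4-pyridyl member, -7.9 kcal/mol.

One more look at the pair of barriers, this time from the method that supplied the geometries: the barrier in electronic energy above the reactant at its lowest located minimum at B3LYP-D3(BJ)/def2-SVP in the gas phase for the 4-fluorophenyl member, 25.5 kcal/mol, is lower than that for the 4-pyridyl member, 27.0 kcal/mol.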